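The bonds to be made and broken are read off the labelled atoms of `C[N+:8]([C-:1](c1ccc([N+](=O)[O-])cc1)[CH:3]=[CH2:6])=[CH2:2]>>C[N:8]1[C:1](c2ccc([N+](=O)[O-])cc2)=[CH:3][CH2:6][CH2:2]1`. As drawn, from left to right, this step is a 1,5-electrocyclisation of a C-vinyl azomethine ylide. C2-C6 is the one new bond on the product side, and no pair of atoms bonded in the reactant comes apart. The reactant is an open chain with a methylene carbon at each reacting end: C2 is double-bonded to N8, and C6 is double-bonded to C3. Beside those of the nitro group, this molecule carries two formal charges, plus on N8 and minus on C1. The para-nitrophenyl group sits on C1, the carbon with the formal minus charge, and a methyl group sits on N8. C3 bears one hydrogen, while C2 and C6 bear two each. The product is a cyclic amine with no formal charge outside the nitro group. Its five-membered ring holds one nitrogen, N8, and four carbons. C2-C6 closes this ring. N8-C2 drops to a single bond, and C3-C6 drops to a single bond as well. C1-C3 rises to a double bond, the one carbon-carbon double bond of the ring, and it starts at the carbon that bears the para-nitrophenyl group. On the product side, N8 is a neutral nitrogen attached to that same carbon, and C2 and C6 are adjacent ring methylene carbons. The two reaction energies told here are taken between the reactant and the product, each at its lowest located minimum, as the product side's energy less the reactant side's; the level is B3LYP-D3(BJ)/def2-SVP in the gas phase, for geometries and harmonic frequencies too; in this class one molecule becomes another; free energies are for ideal gases at 298.15 K, each species at 1 atm. The electronic reaction energy of this step, -36.8 kcal/mol, becomes -34.4 kcal/mol in free energy: the correction amounts to +2.4 kcal/mol. The number of molecules stays the same, so translation and nearly all rotation carry over: the entropy term alone comes to +0.9 kcal/mol; the remaining +1.5 kcal/mol of the correction comes from zero-point energy and thermal enthalpy. Whatever the class, over 14,077 computed steps in which one molecule becomes another, the largest with 26 non-hydrogen atoms, around a median of 0.0 kcal/mol, four in five of the corrections lie from -1.7 kcal/mol to +2.8 kcal/mol; where no class is known, nothing is added to the electronic reaction energy; keep a margin of 2.8 kcal/mol. Set apart as this class, 124 counted steps show a median correction of +2.7 kcal/mol, with +2.1 kcal/mol to +3.2 kcal/mol for four in five; this step's own correction lies inside that range. To estimate the reaction energy in free energy of a further step of this class, add 2.7 kcal/mol to its electronic reaction energy and allow 0.6 kcal/mol (how far that range reaches from its median); it is the correction's spread that the margin measures: how accurate the reaction energy is at this level is another matter. This step by the coarser rule: -36.8 kcal/mol unchanged, against -34.4 kcal/mol from the calculation, a gap of 2.4 kcal/mol, inside that rule's margin of 2.8 kcal/mol. The class's rule yields -36.8 kcal/mol plus 2.7 kcal/mol, that is -34.1 kcal/mol, and leaves 0.3 kcal/mol to the computed -34.4 kcal/mol: inside the class's margin of 0.6 kcal/mol; on this step the class's rule is the closer of the two.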